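Where on its path does the saddle point of this step lie, and how does that place the step among the others of its class?

At the reactant end of the path, before any bond has started to change, every atom still belongs to one bicyclic molecule, and the reaction as drawn is `COC(=O)c1ccc([C:9]2=[CH:6][C@@H:4]3O[C@H:2]2[CH:3]=[CH:1]3)cc1>>COC(=O)c1ccc(-[c:9]2[cH:6][cH:4]o[cH:2]2)cc1.[CH:1]#[CH:3]`. The step drawn here, read from left to right, is a retro-Diels-Alder loss of an alkyne from a 7-oxanorbornadiene to a furan.

The reactant `COC(=O)c1ccc([C:9]2=[CH:6][C@H:4]3[CH:1]=[CH:3][C@@H:2]2O3)cc1` has C2 and C4 as its bridgeheads. Each carries one hydrogen, and each is bonded to the same oxygen atom, which forms the one-atom bridge. Two further bridges of two carbons span the same pair of atoms. In one of them C3 stands on C2 and C1 on C4, with a double bond between C3 and C1. In the other C9 stands on C2 and C6 on C4, with a double bond between C9 and C6. The drawn skeleton holds one six-membered carbon ring, made of C2, C9, C6, C4, C1 and C3, and two five-membered rings that share the oxygen atom.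

C1, C3 and C6 each carry one hydrogen. C9 carries none: it bears a benzene ring, and at the para position of that ring sits a methyl ester group. This benzene ring is the only group other than hydrogen and the bridging oxygen on the six labelled carbons, and its neighbours in the bicycle are the bridgehead C2 and the alkene carbon C6.

Two bonds break, C4-C1 and C2-C3, and no bond forms between atoms that were apart. That cuts C3 and C1 out of the bicycle: C3-C1 rises to a triple bond, and these two carbons leave as acetylene, `C#C`. In the ring that stays, C4-C6 rises to a double bond, C9-C2 rises to a double bond, and C6-C9 drops to a single bond. The atoms C9, C6, C4, oxygen and C2 now make up the five-membered ring of the furan `COC(=O)c1ccc(-[c:9]2[cH:6][cH:4]o[cH:2]2)cc1`. The oxygen atom keeps C2 and C4 as its neighbours, and no hydrogen moves. The benzene ring with its ester group stays on C9, and in the furan C2 stands between C9 and the oxygen atom.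

At B3LYP-D3(BJ)/def2-SVP in the gas phase: electronic energies, counted from the minimum at the reactant end of the path; a bond's progress is the share made of its change in Wiberg bond order between the path's two ends. The barrier comes to 36.9 kcal/mol, the reaction energy to +11.5 kcal/mol. The saddle point has C4-C1 at 2.24 Å (bond order 0.35) and C2-C3 at 2.08 Å (bond order 0.42). On the mean the two breaking bonds have come 60% of their way at the saddle point; the 90 steps of its class computed alike show a median of 60%, eight of ten between 59% and 62%: this step lies at that median. Of these steps the half with a reaction energy of +11.2 kcal/mol or under has its saddle points at a median of 60%, the other half at 61%: in this class the two halves do not part clearly; this step is of the more uphill half. The 87 classes computed alike, cut in three by their median reaction energies: in the most downhill third (-107.9 kcal/mol to -31.5 kcal/mol) the classes' saddle points lie at a median of 27%, in the middle third at 39%, in the third at the uphill end (-9.5 kcal/mol to +39.7 kcal/mol) at 51%; this step's class, at +11.2 kcal/mol, is of the last third; for related steps textbooks know this direction, the more downhill the earlier the saddle point, as the Hammond postulate.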